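`[CH:6]#[N+:8][CH2-:4].CC(C)(C)[CH:2]=[C:1](C)C`

The question is how high the barrier of this step is, and how the answer depends on the kind of energy and on the starting point of the count.

In the alkene, C2 carries a tert-butyl group and one hydrogen, and it is double-bonded to C1, which carries two methyl groups. In the other partner, N8 bears the formal positive charge and stands between C6, a carbon with one hydrogen, and the methylene end C4, which bears the formal negative charge. The reaction as drawn is `[CH:6]#[N+:8][CH2-:4].CC(C)(C)[CH:2]=[C:1](C)C>>CC(C)(C)[C@H:2]1[CH:6]=[N:8][CH2:4][C:1]1(C)C`. As drawn, from left to right, this step is a 1,3-dipolar cycloaddition of a nitrile ylide to an alkene. Two bonds form, C6-C2 and C4-C1. The product has a five-membered ring with a carbon-nitrogen double bond.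

From the structures one would expect this very reactive dipole to add easily to a bare alkene. The forecaster reasoned that the tert-butyl group on C2 and the methyl groups on C1 would stand in the way of the dipole, and that this would raise the barrier. The forecaster expected energy to be released because pi bonds would be traded for sigma bonds. It thought that the tert-butyl group beside the quaternary C1 would eat into that gain.

The setting, unless another is named: electronic energy, ωB97M-V/def2-TZVP//B3LYP-D3(BJ)/def2-SVP, the gas phase, with a barrier measured from the separated molecules. The saddle point lies at a barrier of 11.6 kcal/mol at ωB97M-V/def2-TZVP//B3LYP-D3(BJ)/def2-SVP in the gas phase, in electronic energy, above the separated molecules. As to the height of this climb, the blind forecast of 13.0 kcal/mol for the barrier in electronic energy above the separated molecules at ωB97M-V/def2-TZVP//B3LYP-D3(BJ)/def2-SVP in the gas phase turned out 1.4 kcal/mol too high, which counts as a hit.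

Zero-point energy is the vibrational energy that a molecule keeps even in its lowest state. With this term included, the calculation gives a barrier of 13.2 kcal/mol at ωB97M-V/def2-TZVP//B3LYP-D3(BJ)/def2-SVP in the gas phase, in electronic energy with zero-point energy, above the separated molecules. Enthalpy comes to a barrier of 12.4 kcal/mol at ωB97M-V/def2-TZVP//B3LYP-D3(BJ)/def2-SVP in the gas phase, in enthalpy, above the separated molecules. Harmonic free energy yields a barrier of 25.8 kcal/mol at ωB97M-V/def2-TZVP//B3LYP-D3(BJ)/def2-SVP in the gas phase, in free energy (harmonic, 1 atm), above the separated molecules. The treatment of low modes after Grimme yields a barrier of 25.9 kcal/mol at ωB97M-V/def2-TZVP//B3LYP-D3(BJ)/def2-SVP in the gas phase, in free energy (low modes after Grimme, 1 atm), above the separated molecules. Changing the standard state leads to a barrier of 23.9 kcal/mol at ωB97M-V/def2-TZVP//B3LYP-D3(BJ)/def2-SVP in the gas phase, in free energy (harmonic, 1 M), above the separated molecules. With the low modes after Grimme, that standard state leads to a barrier of 24.0 kcal/mol at ωB97M-V/def2-TZVP//B3LYP-D3(BJ)/def2-SVP in the gas phase, in free energy (low modes after Grimme, 1 M), above the separated molecules.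

The other starting point is the minimum at the reactant end of the path, where the two partners form a complex. From there the saddle point stands at a barrier of 15.6 kcal/mol at ωB97M-V/def2-TZVP//B3LYP-D3(BJ)/def2-SVP in the gas phase, in electronic energy, above the complex of the two partners. Harmonic free energy on this count has a barrier of 20.1 kcal/mol at ωB97M-V/def2-TZVP//B3LYP-D3(BJ)/def2-SVP in the gas phase, in free energy (harmonic, 1 M), above the complex of the two partners.

The step leads on to the product. The path has a reaction energy of -69.6 kcal/mol at ωB97M-V/def2-TZVP//B3LYP-D3(BJ)/def2-SVP in the gas phase, in electronic energy, between the minima at the two ends of the path. The geometry level shows a reaction energy of -61.3 kcal/mol at B3LYP-D3(BJ)/def2-SVP in the gas phase, in electronic energy, between the minima at the two ends of the path. The two sides have a reaction energy of -73.6 kcal/mol at ωB97M-V/def2-TZVP//B3LYP-D3(BJ)/def2-SVP in the gas phase, in electronic energy, between the separate, relaxed molecules of the two sides. The blind forecast of -52.0 kcal/mol for the reaction energy in electronic energy between the separate, relaxed molecules of the two sides at ωB97M-V/def2-TZVP//B3LYP-D3(BJ)/def2-SVP in the gas phase turned out 21.6 kcal/mol too high.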